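Which bonds change between the labelled atoms of `Cl[C:8]#[N+:7][O-:3].COC(=O)[C:5]#[C:4]C(F)(F)F>>COC(=O)[c:5]1[c:8](Cl)[n:7][o:3][c:4]1C(F)(F)F`, how far is the barrier of this step corrected, and what margin does that leave for a further reaction of its class?

The step drawn here, read from left to right, is a 1,3-dipolar cycloaddition of a nitrile oxide to an alkyne.

Two bonds have to be made, C8-C5 and O3-C4, and none has to be broken. C8-N7 drops to a double bond, and C5-C4 drops to a double bond. N7-O3 is drawn as a single bond on both sides of the arrow.

The nitrile oxide `[O-:3][N+:7]#[C:8]Cl` has a chlorine atom on C8, a triple bond from C8 to N7 and a single bond from N7 to O3. N7 carries the formal positive charge and O3 the formal negative charge, and the molecule as a whole is neutral. Chlorine is the only substituent on C8, and N7 is the only neighbour of O3.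

The alkyne `COC(=O)[C:5]#[C:4]C(F)(F)F` has a triple bond between C5 and C4 and no hydrogen on either carbon. C5 bears a methyl ester group, joined through its carbonyl carbon, and C4 bears a trifluoromethyl group. The two alkyne carbons carry different groups, so the pairing has to be named: C8 is joined to C5, the carbon with the ester group, and O3 is joined to C4, the carbon with the trifluoromethyl group. None of the bonds to the chlorine atom, the ester group or the trifluoromethyl group is among those that change.

At the saddle point the reacting atoms C8, N7, O3, C4 and C5 form a ring of five atoms.

The product `COC(=O)[c:5]1[c:8](Cl)[n:7][o:3][c:4]1C(F)(F)F` is an isoxazole, a neutral ring of five atoms with no formal charges. In it C8 bears the chlorine atom, C5 the ester group and C4 the trifluoromethyl group.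

Counted from the separated molecules; in this class two molecules meet at the saddle point; all at B3LYP-D3(BJ)/def2-SVP in the gas phase, the geometries and harmonic frequencies too.

The energy that vibrations keep at absolute zero, the zero-point energy, differs between starting point and saddle point: that difference is added.

In electronic energy 3.1 kcal/mol, with zero-point energy 3.7 kcal/mol: this reaction's correction comes to +0.6 kcal/mol.

118 reactions of the class are counted: their median correction is +0.6 kcal/mol, and four of five run from +0.3 kcal/mol to +1.0 kcal/mol.

Adding 0.6 kcal/mol to the electronic barrier of each of these reactions gave the one with zero-point energy to within 0.4 kcal/mol in at least four cases in five: the margin to keep.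

Here: 3.7 kcal/mol by the sum, 3.7 kcal/mol by the calculation: 0.0 kcal/mol apart, inside the margin.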